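Bonds to break, read off `C[C:9]1=[CH:6][C@@:2]2(C3CCCC3)[N:10]=[N:1][C@@H:11]1[N:8]=[N:7]2>>C[c:9]1[cH:11][n:1][n:10][c:2](C2CCCC2)[cH:6]1.[N:7]#[N:8]`: C11-N8 and N7-C2. As drawn, from left to right, this step is a retro-Diels-Alder loss of dinitrogen from the bicyclic adduct of an azine and an alkyne. The reactant has C2 and C11 as bridgeheads, joined by three bridges of two atoms each. One bridge is the carbon-carbon double bond between C6 and C9, with C6 on C2 and C9 on C11. The second is the nitrogen-nitrogen double bond between N10 and N1, with N10 on C2 and N1 on C11. The third is the nitrogen-nitrogen double bond between N7 and N8, with N7 on C2 and N8 on C11. C2 carries a cyclopentyl group and C11 one hydrogen; C9 carries a methyl group and C6 one hydrogen. Cutting C11-N8 and N7-C2 releases N7 and N8 as dinitrogen, its two atoms now joined by a triple bond. The other product is a pyridazine, whose six-membered ring runs C2, C6, C9, C11, N1, N10. C2 and C11 now have three neighbours each: C2 bears C6, N10 and the cyclopentyl group, and C11 bears C9, N1 and hydrogen. Barriers from the reactant at its lowest located minimum, in electronic energy, in the gas phase, on geometries optimised at B3LYP-D3(BJ)/def2-SVP. At B3LYP/def2-SVP this step's barrier is 1.0 kcal/mol, at B3LYP-D3(BJ)/def2-SVP 1.1 kcal/mol: a move by +0.1 kcal/mol. The median move among 54 steps of its class computed alike is +0.1 kcal/mol; eight of ten moves range from -0.1 kcal/mol to +0.1 kcal/mol: this step lies at the upper edge of that span. The class's median move, +0.1 kcal/mol, is slight, and the allowance is what counts; take what B3LYP/def2-SVP gives for the barrier of a next step computed alike, add the class's median, and the result estimates the B3LYP-D3(BJ)/def2-SVP barrier within an allowance of 0.2 kcal/mol: eight of ten or more of the steps counted came within the allowance. This step's own barriers, 1.0 kcal/mol at B3LYP/def2-SVP and 1.1 kcal/mol at B3LYP-D3(BJ)/def2-SVP, differ by 0.1 kcal/mol; after the median is added the sum, 1.1 kcal/mol, stands 0.0 kcal/mol away, within the allowance. This step is not among the 54 steps counted.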